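Question: in the reaction `CN(C)[O:5][CH2:1][NH:4][CH3:2]>>[NH:4]=[CH2:1].CN(C)[O:5][CH3:2]`, which bonds change, in what order, and how high is the barrier?

Answer: start at the reactant end of the path, where every bond stands as drawn in `CN(C)[O:5][CH2:1][NH:4][CH3:2]`. This is an open chain: a nitrogen bearing two methyl groups carries O5, O5 is bonded to the methylene carbon C1, C1 to N4, and N4, which keeps one hydrogen, to the methyl carbon C2. O5 and C2 are not bonded to each other. C1 and N4 are joined by a double bond in `[NH:4]=[CH2:1]`, and C2 is bonded to O5 in `CN(C)[O:5][CH3:2]`. Reading the two sides against each other, the methyl group C2 has moved from N4 to O5. C2-O5 forms, C2-N4 breaks, C1-O5 breaks, and C1-N4 rises to a double bond. So one bond forms and two break, and the fragment holding C1 and N4 leaves as a molecule of its own. The reacting atoms C1, N4, C2 and O5 form a ring of four atoms at the transition state. What remains open is where the transition state lies, how high it stands and in what sequence the three bonds change.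

Two conventions are needed to follow the path. Energies are given in electronic energy at B3LYP-D3(BJ)/def2-SVP in the gas phase, unless something else is named, and a barrier is counted from the minimum at the reactant end of the path. The charges are IAO charges and the bond orders are of Wiberg's kind, in the IAO basis.

The atoms to watch on the path are O5, C1, C2 and N4. 25% into the stretch of the path in which the bonds change, the electronic energy at B3LYP-D3(BJ)/def2-SVP in the gas phase stands at 51.9 kcal/mol above the minimum at the reactant end of the path; C2-O5 is 2.30 Å long (bond order 0.04), C2-N4 is 1.56 Å long (0.94), C1-O5 is 1.87 Å long (0.56).

Where does the transition state lie? The transition state comes at 57% of the stretch of the path in which the bonds change.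

How high does it stand? The calculation finds a barrier in electronic energy above the minimum at the reactant end of the path at B3LYP-D3(BJ)/def2-SVP in the gas phase that comes to 82.8 kcal/mol. Beside it stands a barrier in electronic energy above the minimum at the reactant end of the path at ωB97M-V/def2-TZVP//B3LYP-D3(BJ)/def2-SVP in the gas phase that comes to 91.0 kcal/mol.

At this saddle point, attention goes to the two bonds at O5 and to C2-N4. 57% into the stretch of the path in which the bonds change, the electronic energy at B3LYP-D3(BJ)/def2-SVP in the gas phase stands at 82.8 kcal/mol above the minimum at the reactant end of the path; C2-O5 is 2.13 Å long (bond order 0.40), C2-N4 is 2.08 Å long (0.44), C1-O5 is 2.06 Å long (0.30). At 57% of that stretch the path is not yet at its end: the energy there lies 67.2 kcal/mol above the minimum at the product end of the path. The reaction carries a 15.6 kcal/mol reaction energy in electronic energy between the minima at the two ends of the path at B3LYP-D3(BJ)/def2-SVP in the gas phase.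

How far have the three forming and breaking bonds come at the transition state? The three forming and breaking bonds have made 55% of their change in bond order at the transition state, on average: by that measure (under 40% early, over 60% late) it is central; where it lies on the way, in per cent of the stretch, is another measure.

Do the bonds change together or one after the other? Along the path C2-O5 lags behind C1-O5.

At what places does each bond reach the middle of its change? C1-O5 reaches half of its change at 42% of the stretch of the path in which the bonds change, C2-N4 reaches half of its change at 54% of that stretch, and C2-O5 reaches half of its change at 62% of that stretch.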